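The question is how high the barrier of `C(O)[C@H]1O[C@H]([C@H](O)[C@@H](O)[C@@H]1O)O[C@H]1[C@H]([CH:2]=[CH2:4])[C@H](CC(=O)OC)C(C(=O)OC)=CO1.C1C([C:9]#[N+:5][O-:8])CCCC1>>[C@H]1(OC=C(C(OC)=O)[C@@H](CC(OC)=O)[C@H]1[C@@H:2]1[O:8][N:5]=[C:9]([CH2:4]1)C1CCCCC1)O[C@@H]1O[C@H](CO)[C@@H](O)[C@H](O)[C@H]1O` stands and how long C4-C9 and C2-O8 are at the transition state.

The forecaster reasoned that the vinyl group would count as an unactivated alkene, since it would stand out of conjugation with the unsaturated ester of the ring. The forecaster had the structures, the changing bonds, the method and what was asked, but no number. It reasoned that neither partner would gain much from strong donor-acceptor polarisation. The cyclohexyl group on C9 was thought to be a weakly donating group with small effect on the barrier. The forecaster pictured an early and moderately asynchronous transition state. The forecaster expected C4-C9 to be the shorter of the two lengths there and C2-O8 the longer. The forecaster reasoned that the branched ring carbon beside C2 would hinder the approach of O8 a little and add slightly to that gap. It thought that oxygen would be a small terminus and would meet only a slight hindrance. On the barrier, the forecaster reasoned that the large substrate would hold the polar dipole through its sugar hydroxyl groups. It thought that this hold would be partly lost on moving to the alkene and that the barrier would be raised relative to simple alkenes.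

The substrate holds a six-membered ring with one oxygen in it. The vinyl group hangs on that ring. The cyclohexyl ring of the nitrile oxide stands on C9. The product `OC[C@H]1O[C@H]([C@@H]([C@H]([C@@H]1O)O)O)O[C@@H]1OC=C([C@@H](CC(=O)OC)[C@H]1[C@@H:2]1[O:8][N:5]=[C:9]([CH2:4]1)C1CCCCC1)C(OC)=O` holds a new five-membered ring with nitrogen and oxygen side by side. This is a cycloaddition of a nitrile oxide to a terminal alkene. The drawn structures fix what has to be measured: C4-C9 forms, C2-O8 forms, C4-C2 falls to a single bond, and C9-N5 falls to a double bond.

Behind both geometries and energies stands OrbMol v2, which is a neural network potential. The potential aims to copy ωB97M-V/def2-TZVPD. A small network trained on similar steps at the potential's target DFT level corrected both geometries and energies. Turning to the numbers, the zero is the complex of the two partners, with gas-phase electronic energy. For the description of the bonds, bond orders (Wiberg) and charges come from GFN2-xTB.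

The carbon-carbon contact comes up for inspection here: the optimised saddle point has C4-C9 of length 2.15 Å in the transition state, and the guess of 2.22 Å for C4-C9 proved 0.07 Å too long. The carbon-oxygen contact shows a C2-O8 distance of 2.28 Å in the transition state. The guess of 2.42 Å for C2-O8 was 0.14 Å too long. For comparison, the calculation gives C4-C9 at 1.51 Å at the end of the path and a C2-O8 distance of 1.45 Å at the end of the path.

The bond orders describe the same saddle point: the new contacts have a bond order of 0.28 for C4-C9 at the saddle and a bond order of 0.20 for C2-O8. Within the two partners the computed values are a bond order of 1.68 for C4-C2, a bond order of 2.10 for C9-N5 and a bond order of 1.35 for N5-O8.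

Now the energies. Across the whole step the calculation shows a reaction energy of -42.0 kcal/mol from start to end of the path. The question of height is answered by a 17.0 kcal/mol barrier, and the blind guess of 16.0 kcal/mol for the barrier lay 1.0 kcal/mol too low. The start is one located arrangement of the partners, in one conformer, which need not be the lowest.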